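`C/[N+:1]([CH2-:6])=[CH:2]/C.C[Se][CH:9]=[CH2:4]>>C[Se][C@@H:9]1[C@@H:2](C)[N:1](C)[CH2:6][CH2:4]1`

`C/[N+:1]([CH2-:6])=[CH:2]/[C:8](C)=O.C[Se][CH:9]=[CH2:4]>>C[Se][C@@H:9]1[C@@H:2]([C:8](C)=O)[N:1](C)[CH2:6][CH2:4]1`

The two reactions shown share their class: either one, taken from left to right as drawn, is a 1,3-dipolar cycloaddition of an azomethine ylide to an alkene.

The methyl member and the acetyl member have the same alkene on the left-hand side: C9 carries the methylseleno group and is double-bonded to the methylene carbon C4. Beside it stands an azomethine ylide in each case, with a positive charge on N1, a negative charge on the methylene carbon C6 and a double bond between N1 and C2. The right-hand side of each member is one neutral molecule, a saturated five-membered ring of N1, C2, C9, C4 and C6. Two bonds are new on that side, C2-C9 and C6-C4, and they close the ring. No pair of atoms loses its connection: C2-N1 drops to a single bond, C9-C4 drops to a single bond, and the formal charges on N1 and C6 are gone. The one group that is changed stands on C2. In the methyl member it is a methyl group; in the acetyl member it is an acetyl group, bonded to C2 through its carbonyl carbon C8. C2 is itself an atom whose bonds change, and the group sits directly on it on both sides of each reaction; on the right-hand side, C2 is the ring carbon between N1 and C9.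

Either member's reaction energy is a difference between the separate, relaxed molecules of the two sides: right-hand side less left-hand side; neither the kind of energy nor the level changes: each number is an electronic reaction energy at B3LYP-D3(BJ)/def2-SVP; the same structures, those optimised in the gas phase, are used in both media; lower means further towards the negative; at 1.0 kcal/mol or less apart, two reaction energies are too close to call.

In the gas phase, -66.7 kcal/mol is computed as the reaction energy of the methyl member, -49.3 kcal/mol as that of the acetyl member; the methyl member's reaction energy is the lower of the two, by 17.4 kcal/mol.

Taken in a conductor-like polarizable continuum model of acetonitrile, the reaction energy is -64.4 kcal/mol in the methyl member's case and -45.4 kcal/mol in the acetyl member's; the difference comes to 19.0 kcal/mol, and the lower value belongs to the methyl member.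

Run the acetyl member's reaction forwards and the methyl member's backwards, on paper: the energy of that exchange is the acetyl member's reaction energy less the methyl member's.

As the medium changes, the methyl member's reaction energy shifts by +2.3 kcal/mol, the acetyl member's by +3.9 kcal/mol: the difference goes from +17.4 kcal/mol to +19.0 kcal/mol, a change of 1.6 kcal/mol.

From 354 reactions of this class 381 pairs were formed and counted: the median shift of a reaction energy is 4.3 kcal/mol in size, the median change of a difference 0.5 kcal/mol; eight in ten differences change by 1.0 kcal/mol or less; for the 298 pairs that can be ranked in the gas phase, the ranking in the conductor-like model of acetonitrile is the same in 280, reversed in none and too close to call in 18; this pair was itself counted.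

For one more pair from the class, no correction is applied: the difference in the gas phase is taken over in the conductor-like model of acetonitrile, and eight times out of ten that misses by 1.0 kcal/mol or less; in 280 of the 298 ranked pairs the lower member stays the same; single reaction energies are shifted at least twice as much, 4.3 kcal/mol against 0.5 kcal/mol in the median; the 1.0 kcal/mol reflects how the differences scatter, not how accurate the continuum model is.

Held against that rule, this pair's difference changes by 1.6 kcal/mol, outside the rule's 1.0 kcal/mol; the ranking is the same both times: the methyl member lies lower in the gas phase and in the conductor-like model of acetonitrile.

How often such an estimate holds was counted on some computed cases of the class; for further cases it may hold less often.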